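`c1c2c(ccc1C(N[C@@H](CO)c1cccc(Cl)c1)=O)[nH]n[c:1]2[CH:5]1[CH2:6][CH2:3][O:4][CH2:7][CH2:2]1`

A: Start with the neighbours of the moving part. The indazole meets the saturated ring at the C1-C5 bond, and C1 carries a ring nitrogen on one side and the fused benzene ring on the other. That benzene ring bears the amide, whose nitrogen leads to a carbon holding a hydroxymethyl arm and a chlorophenyl ring. Here is the whole molecule: `c1c2c(ccc1C(N[C@@H](CO)c1cccc(Cl)c1)=O)[nH]n[c:1]2[CH:5]1[CH2:6][CH2:3][O:4][CH2:7][CH2:2]1`

B: The moving part is the ring C2-C7-O4-C3-C6-C5, with C5 bonded back to C2. O4 faces C5 across the ring, and C5 carries the only substituent on it.

A: The motion is a tetrahydropyran ring leaving its chair.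

B: Which chair starts the path?

A: The chair is the one in which C1 on C5 is equatorial. A chair lies at the start and a twist-boat at the end.

B: The source of both geometries and energies is OrbMol v2, which is a neural network potential.

A: First the forecast, made from the drawing alone.

B: The forecaster took the ordinary carbocyclic chair-to-twist-boat change as its reference for this saturated ring ether. It judged that swapping one methylene for O4 mattered only modestly, since the shorter carbon-oxygen bonds tighten the ring while O4, bare of hydrogens, removes eclipsing and flagpole contacts, and it let these effects roughly cancel. It then turned to the indazole on C5, opposite O4, and reasoned that the group could stay pseudo-equatorial on the way to the twist-boat, with no axial penalty. It still allowed a small cost in both numbers, as torsions around the C5-C1 bond tighten against the peri hydrogen and the ring nitrogen. It treated the amide, hydroxyl and chlorophenyl groups as spectators, provided their hydrogen bonds stayed unchanged along the path. It therefore committed to a barrier just above the carbocyclic value and a twist-boat about level with the carbocyclic one.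

A: Now the calculation. What did the path cost?

B: The measure is gas-phase electronic energy, from the first minimum. The ring climbs over a 10.3 kcal/mol barrier. The path began from a single initial conformer. For the barrier the guess was 10.8 kcal/mol, 0.5 kcal/mol too high.

A: And the end of the path?

B: Counted from the start, the final form is 5.2 kcal/mol higher. On end minus start the forecaster named 6.0 kcal/mol, which is 0.8 kcal/mol too high. That minimum keeps a return barrier of 5.1 kcal/mol.

A: How does the ring's shape run along the way?

B: In the chair the ring's puckering amplitude is 0.57 Å, at the top of the barrier 0.59 Å, in the twist-boat 0.78 Å.

A: What stands behind these energies?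

B: The potential mimics ωB97M-V in def2-TZVPD.

A: This path ends at the twist-boat, with the indazole still on C5.

B: Other ways out of this chair, and the other chair, were not computed.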